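The question: when `COC(=O)[N+](=O)[O-]` adds to `C=COC`, what separates the endo path from the exo path, and how high is the barrier on each?

Both paths begin with the same two molecules and lead to the same drawn product, and the bonds that change are the same on both. They go by different names: one passes through an endo transition state, the other through an exo transition state. The labelled reaction for either path is `COC(=O)[N+:8](=[O:9])[O-:5].CO[CH:1]=[CH2:7]>>COC(=O)[N:8]1[O:9][CH2:7][C@H:1](OC)[O:5]1`.

Start with the structures. In the nitro compound, `COC(=O)[N+:8](=[O:9])[O-:5]`, N8 carries the ester group and the two oxygens O9 and O5. As drawn, O9 is doubly bonded to N8, O5 bears a formal negative charge and N8 a formal positive charge. In the alkene, `CO[CH:1]=[CH2:7]`, C1 carries the methoxy group and C7 is the methylene end.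

Two new bonds close the ring: O9-C7 forms and O5-C1 forms. In the drawn product, C7-C1 drops to a single bond and O9-N8 drops to a single bond. The atoms N8, O9, C7, C1 and O5 make a ring of five atoms, with formal charges gone from N8 and O5. The methoxy group stays on C1, and the ester group stays on N8.

These questions stay open. How far have the new bonds come at each transition state? How high is each barrier, and how far apart are the two? Do the two paths differ in reaction energy? At which atom do the two transition states differ?

Take the transition states. At each one, the reacting atoms form a ring of five atoms, N8, O9, C7, C1 and O5, in an endo arrangement on one path and an exo arrangement on the other. For the progress of the bonds, bond orders are Wiberg bond orders in the IAO basis and charges are IAO charges, at B3LYP-D3(BJ)/def2-SVP. As for the place of the saddle point along the path, the transition state is central in both paths. Setting the endo and exo structures side by side, the two paths are about the same in the share of its change in bond order that O9-C7 has made, the share of its change in bond order that O5-C1 has made, the charge on O9, the charge on O5 and the charge on C7, all at the transition state.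

Now the heights. Unless something else is named, an energy here is an electronic energy at ωB97M-V/def2-TZVP on geometries from B3LYP-D3(BJ)/def2-SVP in the gas phase, and a barrier is counted from the separated molecules. In the calculation, going from the endo path to the exo path raises the barrier in electronic energy above the separated molecules at ωB97M-V/def2-TZVP//B3LYP-D3(BJ)/def2-SVP in the gas phase by 4.1 kcal/mol, from 19.3 kcal/mol to 23.4 kcal/mol. The endo path is favoured over the exo path, of the paths computed.

Next comes the product side of the two paths, where the calculation finds that the reaction energy in electronic energy between the separate, relaxed molecules of the two sides at ωB97M-V/def2-TZVP//B3LYP-D3(BJ)/def2-SVP in the gas phase on the endo path, -25.1 kcal/mol, and that on the exo path, -25.4 kcal/mol, are about the same.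

What, then, differs at the two transition states? Look at C1, the carbon that bears the methoxy group and ends up bonded to O5. Here, the charge on C1 at the exo transition state, 0.14 e, is more positive than that at the endo transition state, 0.11 e.

One further comparison takes the energies at the level of the geometries themselves: the barrier in electronic energy above the separated molecules at B3LYP-D3(BJ)/def2-SVP in the gas phase on the exo path, 17.2 kcal/mol, is higher than that on the endo path, 12.1 kcal/mol.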